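Shown `[H]/N=[CH:2]\[N:5](C)/[C:8](O)=[CH:9]\C>>[H]/N=[CH:2]\[CH:9](C)/[C:8](O)=[N:5]/C`, the forecaster thought of a carbon shifting across three atoms.

The drawing gives the details. C2 carries a double bond to a nitrogen and a single bond to N5. N5 bears a methyl group and is joined to C8. C8 bears a hydroxyl group and a double bond to C9, and C9 bears a methyl group. On the product side C2 is bonded to C9 and C8 is double-bonded to N5. So C2-C9 forms, N5-C2 breaks, N5-C8 rises to a double bond and C8-C9 drops to a single bond.

The forecaster pictured C2 bridging N5 and C9 over C8, with four atoms in the reacting ring. It reasoned that shifts of this kind across three atoms were electronically disfavoured on a suprafacial path. It also thought that a planar iminomethyl carbon could not easily invert. The step should therefore cost more than a six-atom rearrangement. Two things were expected to soften that cost. The forecaster argued that the hydroxyl group on C8 would make the double bond rich in electrons at C9. It reasoned that the lone pair on N5 could push into C8 as the bond to C2 loosened. The transition state should then take on dipolar character, with N5 becoming iminium-like and C2 carrying partial negative charge. That polar help was expected to make the shift cheaper than a purely hydrocarbon one.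

The forecaster expected the forming C2-C9 bond to be still long at the transition state. It expected the breaking N5-C2 bond to be clearly stretched there. It reasoned that forming and breaking should be developed to a like degree. It pictured the migrating carbon sitting symmetrically over C8. The forecaster concluded that the transition state should be central, neither clearly early nor clearly late.

Now to the calculation, starting with the height of the step. Barriers are counted from the minimum at the reactant end of the path; unless something else is named they are given in electronic energy, in the gas phase, at ωB97M-V/def2-TZVP//B3LYP-D3(BJ)/def2-SVP. On the geometries optimised at B3LYP-D3(BJ)/def2-SVP, the saddle point's and those of the minima on both sides, the barrier in electronic energy above the minimum at the reactant end of the path in the gas phase comes to 54.0 kcal/mol at B3LYP-D3(BJ)/def2-SVP, 54.8 kcal/mol at M06-2X/def2-TZVP and 53.6 kcal/mol at ωB97M-V/def2-TZVP. The blind forecast of 38.0 kcal/mol for the barrier in electronic energy above the minimum at the reactant end of the path at ωB97M-V/def2-TZVP//B3LYP-D3(BJ)/def2-SVP in the gas phase lies 15.6 kcal/mol under the calculated value. The step as a whole comes out with a reaction energy of -4.1 kcal/mol in electronic energy between the minima at the two ends of the path at ωB97M-V/def2-TZVP//B3LYP-D3(BJ)/def2-SVP in the gas phase.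

Next, the geometry. For the new bond, the optimised structures have C2-C9 at 1.52 Å at the product end of the path and C2-C9 at 1.91 Å at the transition state. The forecast of 2.10 Å for C2-C9 is 0.19 Å longer than the calculated value. For the other bond at C2, the optimised structures have N5-C2 at 1.39 Å at the reactant end of the path and N5-C2 at 1.59 Å at the transition state. The forecast of 1.98 Å for N5-C2 is 0.39 Å longer than the calculated value.

Lengths tell one part of the story, and bond orders tell another. For these numbers, charges are IAO charges and bond orders are Wiberg bond orders in the IAO basis, at B3LYP-D3(BJ)/def2-SVP. The two bonds at C2 show a bond order of 0.55 for C2-C9 at the transition state and a bond order of 0.73 for N5-C2. The two bonds that keep their atoms show a bond order of 1.50 for N5-C8 and a bond order of 1.12 for C8-C9. Put as progress, C2-C9 stands at 56% of its change in bond order, and N5-C2 stands at 36% of its change in bond order. The two forming and breaking bonds have made 46% of their change in bond order on average. At the transition state, C2-C9 is further along than N5-C2. Forming and breaking are less evenly developed, and C2 sits less symmetrically, than the forecaster expected. Along the path the bonds change in one stage. The blind forecast that the transition state would be central holds: this is a central transition state.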